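Which bonds have to be made in `COC(OC)[C:6]#[N+:4][S-:2].FC(F)(F)[C:3]#[CH:7]>>COC(OC)[c:6]1[n:4][s:2][c:3](C(F)(F)F)[cH:7]1`? Two of them: C6-C7 and S2-C3. And which have to be broken outright? None at all. Two further bonds, C6-N4 and C7-C3, stay in place and go down in order. As drawn, from left to right, this step is a 1,3-dipolar cycloaddition of a nitrile sulfide to an alkyne.

Now take the two molecules one at a time, and keep your eye on the labels. The nitrile sulfide is `COC(OC)[C:6]#[N+:4][S-:2]`. Read along its chain from the end: S2 is a terminal atom with a formal negative charge, and it is bonded to N4, which has a formal positive charge. N4 is joined to C6 by a triple bond. What does C6 carry? It carries the dimethoxymethyl group, a carbon with one hydrogen and two methoxy groups.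

The alkyne is `FC(F)(F)[C:3]#[CH:7]`. Here C3 and C7 are joined by a triple bond. C7 is the terminal carbon and bears a hydrogen. C3 carries the trifluoromethyl group, whose carbon holds three fluorine atoms.

You can pair the two ends of one molecule with the two ends of the other in two ways. Which pairing is drawn here? C6 meets C7, and S2 meets C3. You therefore have the carbon with the dimethoxymethyl group bonding to the carbon with the hydrogen, and the terminal sulfur bonding to the carbon with the trifluoromethyl group.

What comes out? The product is `COC(OC)[c:6]1[n:4][s:2][c:3](C(F)(F)F)[cH:7]1`, an isothiazole, with a ring of five atoms. Walk round it: C6, N4, S2, C3, C7, and back to C6. The nitrogen and the sulfur stay bonded to each other from the left side to the right, and the formal charges are gone. C6-N4 and C7-C3, triple bonds on the left, are ring bonds on the right. The dimethoxymethyl group stays on C6, between N4 and C7 in the ring. The trifluoromethyl group stays on C3, between S2 and C7. The hydrogen stays on C7.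

How far a bond has come means the share that it has made of its change in Wiberg bond order between the path's two ends; energies are electronic, at B3LYP-D3(BJ)/def2-SVP, in the gas phase, counted from the complex of the two partners. This step's barrier is 7.4 kcal/mol and its reaction energy -81.8 kcal/mol. The saddle point in numbers: C6-C7 2.30 Å (bond order 0.22) and S2-C3 2.80 Å (bond order 0.18). At the saddle point the two forming bonds have come 16% of their way on the mean; its class, 205 steps computed alike, has a median of 18%, with eight of ten from 16% to 20%: this step lies at the lower edge of that span. Of these steps the half with a reaction energy of -75.4 kcal/mol or under has its saddle points at a median of 17%, the other half at 19%: in this class the bonds have come less far at the saddle points of the more downhill steps; this step is of the more downhill half. The 87 classes computed alike, cut in three by their median reaction energies: in the most downhill third (-107.9 kcal/mol to -31.5 kcal/mol) the classes' saddle points lie at a median of 27%, in the middle third at 39%, in the third at the uphill end (-9.5 kcal/mol to +39.7 kcal/mol) at 51%; this step's class, at -75.4 kcal/mol, is of the first third; for related steps textbooks know this direction, the more downhill the earlier the saddle point, as the Hammond postulate. This step's reaction energy is better taken from ωB97M-V/def2-TZVP, which on the same geometries gives -90.3 kcal/mol. At ωB97M-V/def2-TZVP the median reaction energy for this step's class would be about -83 kcal/mol in place of -75.4 kcal/mol.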